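`C[N:6]=[N+:3]=[N-:8].COC(OC)[C:2]#[CH:4]`

The azide carries a methyl group on N6, while N8 is its unsubstituted terminal nitrogen and N3 stands between them. On the alkyne, C4 bears a hydrogen, and C2 bears an acetal carbon with two methoxy groups. The step as drawn is `C[N:6]=[N+:3]=[N-:8].COC(OC)[C:2]#[CH:4]>>COC(OC)[c:2]1[n:6](C)[n:3][n:8][cH:4]1`. N6-C2 and N8-C4 form, so a ring of five atoms closes through C2, C4, N3, N6 and N8, and the methyl on N6 ends up beside the acetal on C2.

The step drawn here, read from left to right, is a 1,3-dipolar cycloaddition of an azide to an alkyne.

From these structures, the forecaster reasoned that the saturated acetal carbon was only weakly withdrawing. The alkyne would then behave much like an unactivated terminal alkyne. The azide would have to bend and the alkyne would have to distort on the way to the saddle point. Placing the acetal next to the methyl on N6 should add a further penalty. The forecaster concluded that this path would lie somewhat above the barrier of an unsubstituted case. For the overall energy, the forecaster expected a downhill step, since a triple bond and an azide would give way to a five-membered ring with two new sigma bonds. It expected the neighbouring methyl and acetal groups to trim that energy slightly.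

How high, then, is the saddle point? Here the level is ωB97M-V/def2-TZVP//B3LYP-D3(BJ)/def2-SVP in the gas phase, energies are told in electronic energy and a barrier is measured from the separated molecules, save where something else is named. The calculation places the step at a barrier that comes to 16.8 kcal/mol above the separated molecules, in electronic energy at ωB97M-V/def2-TZVP//B3LYP-D3(BJ)/def2-SVP in the gas phase. The blind forecast of 25.0 kcal/mol for the barrier in electronic energy above the separated molecules at ωB97M-V/def2-TZVP//B3LYP-D3(BJ)/def2-SVP in the gas phase came out 8.2 kcal/mol too high.

Beside that value stand four others. Level after level on the same structures (the saddle point and the minima on both sides, from B3LYP-D3(BJ)/def2-SVP), the barrier in electronic energy above the separated molecules in the gas phase reads 10.3 kcal/mol at B3LYP-D3(BJ)/def2-SVP, 9.8 kcal/mol at B3LYP-D3(BJ)/6-31G(d), 14.1 kcal/mol at M06-2X/6-31G(d), 19.1 kcal/mol at ωB97X-D/def2-TZVP and 16.8 kcal/mol at ωB97M-V/def2-TZVP. Each alternative can also be set against the level of the geometry. In electronic energy in the gas phase, the change from B3LYP-D3(BJ)/def2-SVP to B3LYP-D3(BJ)/6-31G(d)//B3LYP-D3(BJ)/def2-SVP moves the barrier, counted from the separated molecules, by 0.5 kcal/mol: the two values count as about the same. Next, in electronic energy in the gas phase, the change from B3LYP-D3(BJ)/def2-SVP to M06-2X/6-31G(d)//B3LYP-D3(BJ)/def2-SVP raises the barrier, counted from the separated molecules, by 3.8 kcal/mol. Last among these, in electronic energy in the gas phase, the change from B3LYP-D3(BJ)/def2-SVP to ωB97X-D/def2-TZVP//B3LYP-D3(BJ)/def2-SVP raises the barrier, counted from the separated molecules, by 8.8 kcal/mol.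

The continuum media come at the end of this survey. Going from the gas phase to a conductor-like polarizable continuum model of acetonitrile at B3LYP-D3(BJ)/def2-SVP, in electronic energy, raises the barrier, counted from the separated molecules, by 2.6 kcal/mol. Then, going from the gas phase to the SMD (solvation model based on density) continuum model of acetonitrile at B3LYP-D3(BJ)/def2-SVP, in electronic energy, raises the barrier, counted from the separated molecules, by 1.4 kcal/mol. Turning to the second solvent, going from the gas phase to a conductor-like polarizable continuum model of toluene at B3LYP-D3(BJ)/def2-SVP, in electronic energy, raises the barrier, counted from the separated molecules, by 1.5 kcal/mol. In the last of the four media, going from the gas phase to the SMD (solvation model based on density) continuum model of toluene at B3LYP-D3(BJ)/def2-SVP, in electronic energy, moves the barrier, counted from the separated molecules, by 0.1 kcal/mol: the two values count as about the same.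

Where does the step lead? The path ends in a -74.5 kcal/mol reaction energy between the minima at the two ends of the path, in electronic energy at ωB97M-V/def2-TZVP//B3LYP-D3(BJ)/def2-SVP in the gas phase. Its two ends also show a -73.0 kcal/mol reaction energy between the minima at the two ends of the path, in electronic energy at B3LYP-D3(BJ)/def2-SVP in the gas phase. The two sides have a -79.0 kcal/mol reaction energy between the separate, relaxed molecules of the two sides, in electronic energy at ωB97M-V/def2-TZVP//B3LYP-D3(BJ)/def2-SVP in the gas phase. The blind forecast of -55.0 kcal/mol for the reaction energy in electronic energy between the separate, relaxed molecules of the two sides at ωB97M-V/def2-TZVP//B3LYP-D3(BJ)/def2-SVP in the gas phase came out 24.0 kcal/mol too high.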